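Bonds to track in `O=[c:5]1[o:7][c:6](-c2c(F)c(F)c(F)c(F)c2F)[n:8][s:3]1>>O=[C:5]=[O:7].Fc1c(F)c(F)c([C:6]#[N+:8][S-:3])c(F)c1F`: C6-O7 breaks and S3-C5 breaks, in the same step. The starting ring has five atoms. Walking round it, S3 is bonded to C5, C5 to O7, O7 to C6, C6 to N8, and N8 back to S3. C5 also carries a doubly bonded oxygen. Once both ring bonds are gone, C5 leaves with its two oxygens as carbon dioxide, `O=[C:5]=[O:7]`, and C5-O7 rises to a double bond. S3, N8 and C6 stay attached to the substituent in `Fc1c(F)c(F)c([C:6]#[N+:8][S-:3])c(F)c1F`, where C6-N8 is drawn as a triple bond.

Now the one change. The pentafluorophenyl member starts from `O=[c:5]1[o:7][c:6](-c2c(F)c(F)c(F)c(F)c2F)[n:8][s:3]1`, the 4-chlorophenyl member from `O=[c:5]1[o:7][c:6](-c2ccc(Cl)cc2)[n:8][s:3]1`. Nothing but the group on C6 differs. C6 is itself a reacting atom: C6-O7 is lost there, and the group sits directly on that carbon. What does swapping the group do to the barrier? Does anything show up at C6-O7, the bond on the substituted carbon? What about S3-C5, which does not touch C6? And where does each member's step end?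

Convention for these notes: energies are given in electronic energy at ωB97M-V/def2-TZVP//B3LYP-D3(BJ)/def2-SVP in the gas phase, unless something else is named, and a barrier is counted from the reactant at its lowest located minimum. For the barrier itself, going from the 4-chlorophenyl member to the pentafluorophenyl member lowers the barrier in electronic energy above the reactant at its lowest located minimum at ωB97M-V/def2-TZVP//B3LYP-D3(BJ)/def2-SVP in the gas phase by 1.1 kcal/mol, from 42.0 kcal/mol to 40.9 kcal/mol.

On to the transition states, with one definition for anything about bond progress: the bond orders are of Wiberg's kind, in the IAO basis, at B3LYP-D3(BJ)/def2-SVP. Start at the substituted carbon. C6-O7 at the transition state of the pentafluorophenyl member, 2.01 Å, is shorter than that bond at the transition state of the 4-chlorophenyl member, 2.05 Å. Next, S3-C5 and the overall progress: the two members are about the same in the S3-C5 distance, the mean share of their change in bond order that the two breaking bonds have made and the synchronicity, all at the transition state. Within each member, which of the two breaking bonds has moved further? At the transition state of the pentafluorophenyl member, S3-C5 is less advanced than C6-O7, and at the transition state of the 4-chlorophenyl member, S3-C5 is less advanced than C6-O7. For the place of the saddle point along the path, the transition state is late in both members.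

Then the end of the step, with carbon dioxide and the second product apart. The reaction energy in electronic energy between the separate, relaxed molecules of the two sides at ωB97M-V/def2-TZVP//B3LYP-D3(BJ)/def2-SVP in the gas phase for the pentafluorophenyl member, 19.5 kcal/mol, is lower than that for the 4-chlorophenyl member, 22.3 kcal/mol.

For later comparison, the same pair of barriers from the geometry calculations. The pentafluorophenyl member has a barrier of 33.2 kcal/mol in electronic energy above the reactant at its lowest located minimum at B3LYP-D3(BJ)/def2-SVP in the gas phase for the pentafluorophenyl member. The 4-chlorophenyl member has a barrier of 34.2 kcal/mol in electronic energy above the reactant at its lowest located minimum at B3LYP-D3(BJ)/def2-SVP in the gas phase for the 4-chlorophenyl member.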